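`C=C([CH:2]=[C:4]=[CH2:7])[NH:6]C`

Which bonds have to be made and broken among C2, C4, C7 and N6? Read them off the reaction as drawn: `C=C([CH:2]=[C:4]=[CH2:7])[NH:6]C>>C=C1[CH-:2][C:4](=[CH2:7])[NH+:6]1C`. This step is classed by the bonds that change in it: a carbon-nitrogen bond forms and a carbon-carbon double bond becomes a single bond; the other members are steps that start from one molecule, taken from a public data set and computed anew, that share this pattern. For the class it counts which bonds change and which of them share an atom, nothing else in the molecule; no member has more than 10 non-hydrogen atoms.

The bond to make is N6-C4, and C4-C2 drops to a single bond. Does anything break outright? Nothing does: the drawing shows one bond forming and none breaking. What is the starting molecule? It is an open chain carrying an allene unit: C7 is a terminal methylene, C4 is the central carbon with a double bond to each neighbour, and C2 is the other end, a carbon with one hydrogen. C2 is joined to an unlabelled carbon that carries a methylene by a double bond, and that same carbon also holds N6. What sits on N6? One hydrogen and one methyl group, on a neutral nitrogen. Along the chain, C2 and the unlabelled carbon stand between N6 and C4. What do you get in the product? A four-membered ring of N6, C4, C2 and the unlabelled carbon. N6 now bears a formal positive charge, C2 bears a formal negative charge, and C4 carries C7 as a methylene outside the ring.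

B3LYP-D3(BJ)/def2-SVP, gas phase, for energies, geometries and harmonic frequencies alike; in this class one molecule passes through the saddle point, and both barriers count from the minimum at the reactant end of the path. Vibrations keep half a quantum each even at absolute zero: the zero-point energy; its change on the way to the saddle point goes into the barrier. The electronic barrier of this step, 42.6 kcal/mol, becomes 41.8 kcal/mol with zero-point energy: the correction amounts to -0.8 kcal/mol. Over 77 counted steps of the class: a median correction of -2.0 kcal/mol, -2.7 kcal/mol to -1.3 kcal/mol for four in five; this step's correction lies over that range. An estimate for a further step of the class: its electronic barrier with 2.0 kcal/mol taken off, give or take 0.7 kcal/mol; at least four counted steps in five bear that out. 42.6 kcal/mol less 2.0 kcal/mol leaves 40.6 kcal/mol; computed: 41.8 kcal/mol; the gap, 1.2 kcal/mol, lies outside the margin.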